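`CC(C)/[CH:7]=[S+:5]/[O-:3].COC(=O)O[CH:6]=[CH2:8]`

Five atoms make up the ring in which the bonds change, and each is worth checking by name: C7, S5 and O3 in one partner, C6 and C8 in the other. The step as drawn, with those labels, is `CC(C)/[CH:7]=[S+:5]/[O-:3].COC(=O)O[CH:6]=[CH2:8]>>COC(=O)O[C@@H:6]1[C@H:7](C(C)C)[S:5][O:3][CH2:8]1`. As drawn, from left to right, this step is a 1,3-dipolar cycloaddition of a sulfine (a thiocarbonyl oxide) to an alkene. This sulfine has two forms, and this step starts from the one with the larger group on carbon across from the oxygen; its barrier and reaction energy count from that form alone.

Check the left side atom by atom. In `CC(C)/[CH:7]=[S+:5]/[O-:3]`, C7 carries the isopropyl group and one hydrogen and is doubly bonded to S5; S5 bears the formal plus charge and is singly bonded to O3, which bears the formal minus charge. In `COC(=O)O[CH:6]=[CH2:8]`, C6 carries the oxygen of the methoxycarbonyloxy group and is doubly bonded to C8, a methylene end. Now the right side. `COC(=O)O[C@@H:6]1[C@H:7](C(C)C)[S:5][O:3][CH2:8]1` holds a ring of five atoms, read round as C6, C7, S5, O3, C8, with no formal charge on S5 or O3. Two bonds form, C7-C6 and O3-C8. C7-S5 drops to a single bond, and C6-C8 likewise. The transition state is endo, with the methoxycarbonyloxy group as the reference group.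

A sceptic fixes the terms of every number: unless the sentence names something else, read every energy as electronic energy at B3LYP-D3(BJ)/def2-SVP in the gas phase and every barrier as measured from the complex of the two partners; by bond order is meant the Wiberg bond order in the IAO basis.

How far apart do C7 and C6 stand at a point on the climb, and O3 and C8? The point at 27% of the stretch of the path in which the bonds change has an electronic energy at B3LYP-D3(BJ)/def2-SVP in the gas phase of 13.8 kcal/mol above the complex of the two partners, with 2.44 Å for C7-C6 (bond order 0.15), 2.30 Å for O3-C8 (0.16). Where, then, does the transition state lie? The transition state comes at 48% of the stretch of the path in which the bonds change. How high does it stand? The calculation finds a barrier that comes to 18.1 kcal/mol above the complex of the two partners, in electronic energy at B3LYP-D3(BJ)/def2-SVP in the gas phase. A second reading of the same saddle point gives a barrier that comes to 26.5 kcal/mol above the complex of the two partners, in electronic energy at ωB97M-V/def2-TZVP//B3LYP-D3(BJ)/def2-SVP in the gas phase.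

Do C7-C6 and O3-C8 change together, or does one run ahead of the other? Along the path C7-C6 and O3-C8 change together. And at the transition state itself, is either of the two in front? At the transition state, C7-C6 and O3-C8 are about equally far along. Where does each reach the midpoint of its change? C7-C6 reaches half of its change at 55% of the stretch of the path in which the bonds change, and O3-C8 reaches half of its change at 56% of that stretch.

And what of C7-C6 and O3-C8 at the close of the stretch? The point at 99% of the stretch of the path in which the bonds change has an electronic energy at B3LYP-D3(BJ)/def2-SVP in the gas phase of 23.3 kcal/mol below the complex of the two partners, with 1.67 Å for C7-C6 (bond order 0.93), 1.53 Å for O3-C8 (0.92). Yet the point at 99% of that stretch is not the path's end: its energy stands 9.9 kcal/mol above the minimum at the product end of the path. For the step as a whole the calculation gives a -33.2 kcal/mol reaction energy between the minima at the two ends of the path, in electronic energy at B3LYP-D3(BJ)/def2-SVP in the gas phase. Oxidised sulfur needs a larger basis than def2-SVP. B3LYP-D3(BJ)/def2-SVP puts this step's reaction energy too low: on the same geometries ωB97M-V/def2-TZVP gives -27.8 kcal/mol.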